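What sits on the atoms that react? The reaction as drawn is `N#C/[CH:4]=[CH:9]/[CH:3]=[CH2:8].CC1(C)CC(C)(C)[C:5]1=[S:1]>>CC1(C)CC(C)(C)[C:5]12[CH2:8][CH:3]=[CH:9][C@@H:4](C#N)[S:1]2`.

As drawn, from left to right, this step is a hetero-Diels-Alder reaction of a diene with a thiocarbonyl compound.

What does the diene carry at its two ends? Its chain of four carbons runs C4, C9, C3, C8, with double bonds C9-C4 and C8-C3. C4 bears a cyano group and one hydrogen, and C8 is a methylene end. C9 and C3, the inner atoms of the chain, bear one hydrogen each.

What surrounds the thiocarbonyl group? C5 is double-bonded to S1 and belongs to a four-membered carbon ring. Both ring neighbours of C5 are quaternary carbons, each bearing two methyl groups, and the fourth ring atom, opposite C5, is a methylene group.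

Which bonds change? Two bonds form: C8-C5 joins the methylene end of the diene to the thiocarbonyl carbon, and C4-S1 joins the cyano-bearing end to sulfur. C5-S1 drops to a single bond, C8-C3 drops to a single bond, C9-C4 drops to a single bond, and C3-C9 rises to a double bond.

What is new in the product? It has a six-membered ring made of C5, C8, C3, C9, C4 and S1, with sulfur as the one heteroatom. C5 is now a spiro centre shared with the four-membered ring, and C4 is a stereocentre bearing the cyano group, one hydrogen, S1 and C9.

Both barriers are electronic energies in the gas phase, counted from the separated molecules, on geometries from B3LYP-D3(BJ)/def2-SVP. The barrier of this step: 27.8 kcal/mol at B3LYP/def2-SVP; 15.3 kcal/mol at B3LYP-D3(BJ)/def2-SVP; the move, -12.5 kcal/mol. In its class the 148 steps computed alike have a median move of -12.4 kcal/mol; eight of ten moves range from -14.7 kcal/mol to -9.6 kcal/mol: this step lies inside that span. For a next step computed alike, put the B3LYP-D3(BJ)/def2-SVP barrier at the B3LYP/def2-SVP barrier plus the class's median, allowance 2.8 kcal/mol: in eight of ten cases or more a counted step stayed within the allowance. Taken as it is, this step's barrier at B3LYP/def2-SVP misses the one at B3LYP-D3(BJ)/def2-SVP by 12.5 kcal/mol; the class's median added gives a sum of 15.4 kcal/mol, 0.1 kcal/mol away: within the allowance. The 148 steps counted include this step.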